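How high is the barrier in `COC(=O)[N-:1]/[N+:5](C)=[N:2]/C.FC(F)(F)[C:6]#[CH:4]>>COC(=O)[N:1]1[N:5](C)[N:2](C)[C:6](C(F)(F)F)=[CH:4]1`, and what does its transition state look like?

The forecaster thought first of a dipole of three nitrogens adding across the carbon-carbon triple bond. As drawn, from left to right, this step is a 1,3-dipolar cycloaddition of an azimine to an alkyne. Partner A is `C/[N:2]=[N+:5](\C)[N-:1]C(=O)OC`, which bears N1, N2 and N5, and partner B is `[CH:4]#[C:6]C(F)(F)F`, which bears C4 and C6. Let us read the drawn product slowly. A ring of five atoms closes, running N1, N5, N2, C6 and C4. Two new bonds form, N2-C6 and N1-C4, while C6-C4 drops to a double bond and N2-N5 drops to a single bond. The ester group stands on N1, methyl groups stand on N5 and N2, and the trifluoromethyl group stands on C6.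

The forecaster reasoned that N1 would be the nucleophilic end of the dipole and that N2 would be the more electrophilic end. On the alkyne it expected the trifluoromethyl group to pull electron density toward C6, and it judged that C4 would welcome a nucleophile. The forecaster concluded that this pairing of the atoms would be electronically matched. It expected N1-C4 to be well advanced at the transition state and N2-C6 to stay noticeably longer. The forecaster pictured the dipole as a high-lying charge-separated species and the alkyne as strongly activated. It reasoned that the frontier gap would be small and that this should keep the barrier down. It expected a strongly exothermic step and concluded that the transition state should come early on the path.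

Now let us turn to the calculation. Along the path the bonds change in one stage. The optimised saddle point has a single imaginary frequency of 329i cm-1 and an N2-C6 distance of 2.22 Å at the transition state; the forecast of 2.40 Å for N2-C6 came out 0.18 Å too long. The other new bond shows an N1-C4 distance of 2.12 Å, and the forecast of 2.15 Å for N1-C4 came out 0.03 Å too long, which counts as a hit. For comparison, the finished ring has an N2-C6 distance of 1.41 Å at the product end of the path and an N1-C4 distance of 1.41 Å.

Distances are one measure of progress, and bond orders are another. By bond order is meant the Wiberg bond order in the IAO basis, by charge the IAO charge, at B3LYP-D3(BJ)/def2-SVP. The saddle point carries an N2-C6 bond order of 0.29 at the transition state and an N1-C4 bond order of 0.32. Inside the two partners the bonds show an N2-N5 bond order of 1.39, an N5-N1 bond order of 1.24 and a C6-C4 bond order of 2.48. In terms of progress, on average the two forming bonds stand at 29% of their change in bond order. As for the place of the saddle point on the path, the blind forecast that the transition state would be early holds: the saddle point is early.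

The orbitals of the two partners come next, with the HOMO of partner A at -6.4 eV at B3LYP-D3(BJ)/def2-SVP and the LUMO of partner B at -0.3 eV at B3LYP-D3(BJ)/def2-SVP. The gap from the HOMO of partner B to the LUMO of partner A at B3LYP-D3(BJ)/def2-SVP, 7.2 eV, is larger than the gap from the HOMO of partner A to the LUMO of partner B at B3LYP-D3(BJ)/def2-SVP, 6.0 eV. Turning to the electrons themselves, partner A has given up 0.08 e of charge at the transition state, and partner B has taken up 0.08 e of charge at the transition state.

That leaves the energy you asked about. What follows is electronic energy at ωB97M-V/def2-TZVP on geometries from B3LYP-D3(BJ)/def2-SVP in the gas phase wherever nothing else is named, with each barrier counted from the separated molecules. Over the whole step the calculation arrives at a reaction energy of -68.9 kcal/mol in electronic energy between the separate, relaxed molecules of the two sides at ωB97M-V/def2-TZVP//B3LYP-D3(BJ)/def2-SVP in the gas phase. For the climb itself, a cruder estimate offers a barrier in electronic energy above the separated molecules at B3LYP/6-31G(d)//B3LYP-D3(BJ)/def2-SVP in the gas phase that comes to 8.8 kcal/mol. The figure that answers your question is a barrier in electronic energy above the separated molecules at ωB97M-V/def2-TZVP//B3LYP-D3(BJ)/def2-SVP in the gas phase that comes to 6.0 kcal/mol. The blind forecast of 11.0 kcal/mol for the barrier in electronic energy above the separated molecules at ωB97M-V/def2-TZVP//B3LYP-D3(BJ)/def2-SVP in the gas phase came out 5.0 kcal/mol too high.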